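Which bonds have to be made and changed in the step `Cl[C:1]1=[CH:7][CH:9]=[CH:3]C1.N#C[C:5]#[CH:8]>>N#C[C:5]1=[CH:8][C@@H:3]2C[C@@:1]1(Cl)[CH:7]=[CH:9]2`, and what barrier does the calculation give for it?

The step drawn here, read from left to right, is a Diels-Alder reaction with an alkyne as the dienophile.

Two bonds have to be made, C1-C5 and C3-C8, and none breaks. Four bonds change order: C5-C8 drops from a triple to a double bond, C1-C7 drops to a single bond, C9-C3 drops to a single bond, and C7-C9 rises to a double bond.

The diene is `Cl[C:1]1=[CH:7][CH:9]=[CH:3]C1`, a five-membered carbon ring. C1-C7 and C9-C3 are its two double bonds, and the single bond C7-C9 links them. The fifth ring atom is an unlabelled methylene carbon, bonded to both C1 and C3. The two ends of the diene differ: C1 bears the chlorine atom and no hydrogen, whereas C3 bears one hydrogen, as do C7 and C9.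

The dienophile is `[CH:8]#[C:5]C#N`, in which C5 bears the cyano group and C8 bears one hydrogen. As drawn, the new bonds join the chlorine-bearing C1 to the cyano-bearing C5, and C3 to the hydrogen-bearing C8. At the saddle point the reacting atoms form a ring of six atoms: C1, C5, C8, C3, C9 and C7.

The product is the bicycle `N#C[C:5]1=[CH:8][C@H:3]2[CH:9]=[CH:7][C@:1]1(Cl)C2`. Its bridgeheads are C1 and C3, linked by the methylene carbon and by two bridges of two carbons each, C7-C9 and C5-C8, both double bonds. C1 now bears chlorine and has four single bonds, and C3 keeps its hydrogen.

Both barriers are electronic energies in the gas phase, counted from the separated molecules, on geometries from B3LYP-D3(BJ)/def2-SVP.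

This step's barrier reads 10.0 kcal/mol at B3LYP-D3(BJ)/def2-SVP and 17.2 kcal/mol at ωB97M-V/def2-TZVP, a move by +7.2 kcal/mol.

Its class, 78 steps computed alike, has a median of +5.5 kcal/mol for that change, with eight of ten from +3.9 kcal/mol to +7.8 kcal/mol: this step lies inside that span.

In eight of ten or more of these steps the class's median, added to the barrier at B3LYP-D3(BJ)/def2-SVP, gave the barrier at ωB97M-V/def2-TZVP to within 2.3 kcal/mol: on a next step of the class computed alike allow for that much.

For this step the sum is 15.5 kcal/mol and the barrier at ωB97M-V/def2-TZVP 17.2 kcal/mol: 1.7 kcal/mol apart, within the allowance; with nothing added the two barriers lie 7.2 kcal/mol apart; this step is itself among the 78 steps counted.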